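Start with what is attached where. In `CCOC(=O)C[S:8]C` the sulfur S8 carries a methyl group and a methylene, and that methylene is bonded to the carbonyl carbon of an ethyl ester. In `C=C[CH2:5][Br:3]` the carbon C5 carries the bromine Br3 and a vinyl group. The double bond stands right next to the reacting carbon. The whole step as drawn: `CCOC(=O)C[S:8]C.C=C[CH2:5][Br:3]>>C=C[CH2:5][S@@+:8](C)CC(=O)OCC.[Br-:3]`. The step drawn here, read from left to right, is a bimolecular alkylation of a sulfide by an alkyl halide to a sulfonium salt. Reading the two sides, S8-C5 forms and C5-Br3 breaks. Both molecules on the left are neutral, while the right side has a sulfonium cation with its formal positive charge on S8, plus a bromide anion.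

What would one expect from the structures alone? The forecaster reasoned that the double bond next to C5 would lower the barrier relative to a plain primary alkyl bromide. It expected bromide to leave easily. The forecaster judged sulfur to be only a modest nucleophile, and it reasoned that the ester group one carbon away from S8 would pull density from the sulfur lone pairs. The barrier should then lie below that of a plain bromide, yet sulfur and the ester should keep it from going very low. For the overall step, the forecaster expected a downhill result, and it expected the ester group to trim the energy released.

What follows is electronic energy at ωB97M-V/def2-TZVP on geometries from B3LYP-D3(BJ)/ma-def2-SVP (with p functions on hydrogen) in a conductor-like polarizable continuum model of acetonitrile wherever nothing else is named, with each barrier counted from the separated molecules; the geometries were optimised in that medium too. The calculation finds a barrier in electronic energy above the separated molecules at ωB97M-V/def2-TZVP//B3LYP-D3(BJ)/ma-def2-SVP (with p functions on hydrogen) in a conductor-like polarizable continuum model of acetonitrile that comes to 16.4 kcal/mol. The blind forecast of 19.0 kcal/mol for the barrier in electronic energy above the separated molecules at ωB97M-V/def2-TZVP//B3LYP-D3(BJ)/ma-def2-SVP (with p functions on hydrogen) in a conductor-like polarizable continuum model of acetonitrile lies 2.6 kcal/mol over the calculated value.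

What happens to that height once the energy is no longer bare? Zero-point energy comes in next, giving a barrier in electronic energy with zero-point energy above the separated molecules at ωB97M-V/def2-TZVP//B3LYP-D3(BJ)/ma-def2-SVP (with p functions on hydrogen) in a conductor-like polarizable continuum model of acetonitrile that comes to 16.7 kcal/mol. Going from electronic energy to electronic energy with zero-point energy at B3LYP-D3(BJ)/ma-def2-SVP (with p functions on hydrogen) in a conductor-like polarizable continuum model of acetonitrile moves the barrier, counted from the separated molecules, by 0.3 kcal/mol, which counts as about the same. Enthalpy gives a barrier in enthalpy above the separated molecules at ωB97M-V/def2-TZVP//B3LYP-D3(BJ)/ma-def2-SVP (with p functions on hydrogen) in a conductor-like polarizable continuum model of acetonitrile that comes to 16.9 kcal/mol. Going from electronic energy to enthalpy at B3LYP-D3(BJ)/ma-def2-SVP (with p functions on hydrogen) in a conductor-like polarizable continuum model of acetonitrile moves the barrier, counted from the separated molecules, by 0.5 kcal/mol, which counts as about the same. Free energy is the next kind, and the harmonic treatment yields a barrier in free energy (harmonic, 1 atm) above the separated molecules at ωB97M-V/def2-TZVP//B3LYP-D3(BJ)/ma-def2-SVP (with p functions on hydrogen) in a conductor-like polarizable continuum model of acetonitrile that comes to 27.3 kcal/mol. Set against the electronic value, going from electronic energy to free energy (harmonic, 1 atm) at B3LYP-D3(BJ)/ma-def2-SVP (with p functions on hydrogen) in a conductor-like polarizable continuum model of acetonitrile raises the barrier, counted from the separated molecules, by 10.9 kcal/mol. Low modes after Grimme give a barrier in free energy (low modes after Grimme, 1 atm) above the separated molecules at ωB97M-V/def2-TZVP//B3LYP-D3(BJ)/ma-def2-SVP (with p functions on hydrogen) in a conductor-like polarizable continuum model of acetonitrile that comes to 29.1 kcal/mol.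

The standard state of a free energy for a dissolved species is the reference concentration or pressure assigned to it, and the number depends on that choice. Changing the standard state, the harmonic treatment comes with a barrier in free energy (harmonic, 1 M) above the separated molecules at ωB97M-V/def2-TZVP//B3LYP-D3(BJ)/ma-def2-SVP (with p functions on hydrogen) in a conductor-like polarizable continuum model of acetonitrile that comes to 25.4 kcal/mol. The Grimme treatment of the low modes then has a barrier in free energy (low modes after Grimme, 1 M) above the separated molecules at ωB97M-V/def2-TZVP//B3LYP-D3(BJ)/ma-def2-SVP (with p functions on hydrogen) in a conductor-like polarizable continuum model of acetonitrile that comes to 27.3 kcal/mol.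

Where does the step lead? The path ends with a -7.8 kcal/mol reaction energy in electronic energy between the minima at the two ends of the path at B3LYP-D3(BJ)/ma-def2-SVP (with p functions on hydrogen) in a conductor-like polarizable continuum model of acetonitrile. The calculation also has a -7.0 kcal/mol reaction energy in electronic energy between the minima at the two ends of the path at ωB97M-V/def2-TZVP//B3LYP-D3(BJ)/ma-def2-SVP (with p functions on hydrogen) in a conductor-like polarizable continuum model of acetonitrile. The products give a -3.7 kcal/mol reaction energy in electronic energy between the separate, relaxed molecules of the two sides at ωB97M-V/def2-TZVP//B3LYP-D3(BJ)/ma-def2-SVP (with p functions on hydrogen) in a conductor-like polarizable continuum model of acetonitrile. The blind forecast of -4.0 kcal/mol for the reaction energy in electronic energy between the separate, relaxed molecules of the two sides at ωB97M-V/def2-TZVP//B3LYP-D3(BJ)/ma-def2-SVP (with p functions on hydrogen) in a conductor-like polarizable continuum model of acetonitrile lies 0.3 kcal/mol under the calculated value and counts as a hit.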